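Here are the two molecules and the ring they give: `[CH:2]#[N+:5][NH-:4].CC(C)O[CH:6]=[C:8](C)C>>CC(C)O[C@H:6]1[NH:4][N:5]=[CH:2][C:8]1(C)C`. In the alkene, C6 carries one hydrogen and an isopropoxy group, bound through its oxygen, while C8 carries two methyl groups. In the other partner, C2 is a terminal carbon with one hydrogen. N5 stands between C2 and N4 and bears the formal positive charge, and N4 bears the formal negative charge and one hydrogen. C2 and N5 are drawn with a triple bond.

As drawn, from left to right, this step is a 1,3-dipolar cycloaddition of a nitrile imine to an alkene.

Two bonds must form, C2-C8 and N4-C6. C8-C6 drops to a single bond, and C2-N5 is drawn double on the product side. The drawn product holds a ring of five atoms. Its ring runs from C6 through N4, N5, C2 and C8 back to C6. The isopropoxy group stays on C6, the two methyl groups stay on C8, and N4 keeps its hydrogen. The product as drawn carries no formal charges.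

For the numbers to come, the level is B3LYP-D3(BJ)/def2-SVP in the gas phase, the energies are given in electronic energy and a barrier is counted from the complex of the two partners, unless something else is named. Also, by bond order is meant the Wiberg bond order in the IAO basis.

Where on the path does the transition state lie? The transition state is reached at 24% of the stretch of the path in which the bonds change. The atoms to watch there are C2 and C8 in one new bond, N4 and C6 in the other. In the calculation, 24% into the stretch of the path in which the bonds change, the electronic energy at B3LYP-D3(BJ)/def2-SVP in the gas phase stands at 12.0 kcal/mol above the complex of the two partners; C2-C8 is 2.14 Å long (bond order 0.32), N4-C6 is 2.71 Å long (0.14).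

How high is this saddle point? The calculation finds a barrier of 12.0 kcal/mol in electronic energy above the complex of the two partners at B3LYP-D3(BJ)/def2-SVP in the gas phase. Next to it stands a barrier of 14.6 kcal/mol in electronic energy above the complex of the two partners at ωB97M-V/def2-TZVP//B3LYP-D3(BJ)/def2-SVP in the gas phase.

How far have C2-C8 and N4-C6 come on their way at the transition state? Early or late is judged here by the bond orders: on average the two forming bonds have come 24% of their way at the transition state (early under 40%, late over 60%), which makes it early; the place on the way, in per cent of the stretch, is a second measure.

Which of the two new bonds is in front at that point? At the transition state, N4-C6 is less advanced than C2-C8.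

Do C2-C8 and N4-C6 change together, or one after the other? Along the path N4-C6 lags behind C2-C8. Along the path the bonds change in one stage. Each new bond has its own mark on the stretch. C2-C8 reaches half of its change at 33% of the stretch of the path in which the bonds change, and N4-C6 reaches half of its change at 62% of that stretch.

The bond to look at next is N4-C6, the link between the nitrogen that carries a hydrogen and the carbon that carries the isopropoxy group. Along the computed path, 97% into the stretch of the path in which the bonds change, the electronic energy at B3LYP-D3(BJ)/def2-SVP in the gas phase stands at 40.6 kcal/mol below the complex of the two partners; C2-C8 is 1.53 Å long (bond order 0.97), N4-C6 is 1.68 Å long (0.87).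

The path goes on beyond the point at 97% of that stretch: the energy there is still 13.9 kcal/mol above the minimum at the product end of the path. The whole step has a reaction energy of -54.5 kcal/mol in electronic energy between the minima at the two ends of the path at B3LYP-D3(BJ)/def2-SVP in the gas phase.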